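In the diazo compound `C[C:7](C)=[N+:2]=[N-:8]` the carbon C7 carries two methyl groups, the central nitrogen N2 stands between C7 and the terminal nitrogen N8, and N8 carries no substituent. In the alkyne `CC(C)[C:9]#[C:1]C` the triple bond joins C1, which bears a methyl group, to C9, which bears an isopropyl group. Each end of the triple bond therefore has one alkyl group on it. The reacting atoms are three from the diazo compound and two from the alkyne, and they close a ring of five atoms. C7 and N8 are the ends of the diazo unit, C1 and C9 are the two carbons on offer, and there are two ways to pair them.

Path 1 pairs C7 with C1 and N8 with C9: `C[C:7](C)=[N+:2]=[N-:8].CC(C)[C:9]#[C:1]C>>CC(C)[C:9]1=[C:1](C)[C:7](C)(C)[N:2]=[N:8]1`. Here C7-C1 forms and N8-C9 forms, and the product is `CC1=C(C(C)C)N=NC1(C)C`. Path 2 swaps the pairing: `C[C:7](C)=[N+:2]=[N-:8].CC(C)[C:9]#[C:1]C>>CC(C)[C:9]1=[C:1](C)[N:8]=[N:2][C:7]1(C)C`. Here C7-C9 forms and N8-C1 forms, and the product is `C[C:1]1=[C:9](C(C)C)[C:7](C)(C)[N:2]=[N:8]1`. In both drawn products C7 is a saturated ring carbon with its two methyl groups, C7-N2 drops to a single bond, and C1 and C9 are joined by a ring double bond. The two rings differ in their connections: in the product of path 1 the methyl-bearing C1 is bonded to C7 and the isopropyl-bearing C9 to N8, while in the product of path 2 the isopropyl-bearing C9 is bonded to C7 and the methyl-bearing C1 to N8.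

The forecaster reasoned that the two alkyne carbons would be close to equivalent electronically. The forecaster argued that the choice would then fall to the size of the groups. The forecaster thought that C7 would be the most encumbered atom of the diazo compound and that C9 would be the encumbered end of the alkyne. Path 1 should keep those two atoms apart and bring the bare N8 to C9. Path 2 would force C7 onto C9, and that contact should raise the barrier. The forecaster expected that path 1 would have the lower barrier.

Unless something else is named, an energy here is an electronic energy at ωB97M-V/def2-TZVP on geometries from B3LYP-D3(BJ)/def2-SVP in the gas phase and a barrier is counted from the separated molecules. The blind forecast that path 1 would have the lower barrier does not hold: the barrier in electronic energy above the separated molecules at ωB97M-V/def2-TZVP//B3LYP-D3(BJ)/def2-SVP in the gas phase on path 1, 15.2 kcal/mol, and that on path 2, 15.5 kcal/mol, are about the same.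

How far have the reacting atoms come at the top of each path? Both transition states hold the five reacting atoms in a ring. The optimised structure of path 1 has 2.33 Å for C7-C1 and 2.29 Å for N8-C9 at the transition state of path 1. Its counterpart has 2.30 Å for C7-C9 and 2.31 Å for N8-C1 at the transition state of path 2. The transition state is early in both paths.

Set side by side, the barrier in electronic energy above the separated molecules at ωB97M-V/def2-TZVP//B3LYP-D3(BJ)/def2-SVP in the gas phase of path 2 and that of path 1 lie 0.3 kcal/mol apart, which counts as about the same. Path 1 and path 2 lie too close to name a winner.

What do the two transition states show on their individual atoms? By bond order is meant the Wiberg bond order in the IAO basis, by charge the IAO charge, at B3LYP-D3(BJ)/def2-SVP. On the diazo side, the two paths are about the same in the charge on C7 and the charge on N8, all at the transition state. The alkyne carbons are where the two pairings differ. With C1 bound for C7, the calculation has C1 with a charge of -0.10 e at the transition state of path 1 and C9 with a charge of -0.08 e. With C9 bound for C7, the computed values are C9 with a charge of -0.12 e at the transition state of path 2 and C1 with a charge of -0.07 e.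

The two rings at the end of the paths come next. For these products, the reaction energy in electronic energy between the separate, relaxed molecules of the two sides at ωB97M-V/def2-TZVP//B3LYP-D3(BJ)/def2-SVP in the gas phase on path 1, -60.2 kcal/mol, is lower than that on path 2, -58.4 kcal/mol.

One further pair of barriers comes from the method that supplied the geometries: the barrier in electronic energy above the separated molecules at B3LYP-D3(BJ)/def2-SVP in the gas phase on path 1, 12.3 kcal/mol, and that on path 2, 12.7 kcal/mol, are about the same.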